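`CO[C:1]1=[C:5](Cl)[CH2:2][O:4][C:7](=O)[CH2:9]1>>CO[C:1]([C:5](Cl)=[CH2:2])=[CH2:9].O=[C:7]=[O:4]`

`CC(C)(C)[C:1]1=[C:5](Cl)[CH2:2][O:4][C:7](=O)[CH2:9]1>>CC(C)(C)[C:1]([C:5](Cl)=[CH2:2])=[CH2:9].O=[C:7]=[O:4]`

Read from left to right, both reactions drawn here are of one class: each is a retro-hetero-Diels-Alder loss of carbon dioxide from a 3,6-dihydro-2-pyranone to a diene.

What stays the same in both reactions is the six-membered lactone ring with its chlorine. The ring runs from C1 through C5, C2, O4, C7 and C9 back to C1, with a double bond between C1 and C5, the chlorine on C5 and a carbonyl oxygen on C7. In the methoxy member and the tert-butyl member alike, two bonds break: C9-C7 and C2-O4. C1-C5 drops to a single bond, while C9-C1, C5-C2 and O4-C7 each rise to a double bond. The products are carbon dioxide, which holds C7, O4 and the carbonyl oxygen, and an open-chain diene, the chain C2, C5, C1, C9, which keeps the chlorine. The one group that is changed is the group on C1: a methoxy group, bound through its oxygen, in the methoxy member, and a tert-butyl group, bound through its central carbon, in the tert-butyl member. C1 neither gains nor loses a bond to another atom, and it stands next to C9, an end of the breaking C9-C7. C2, at an end of the other broken bond, is two bonds from C1, reached through C5. The group stays on C1 in the diene.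

Each structure is the one optimised at B3LYP-D3(BJ)/def2-SVP, whatever the level of its energy; electronic energy and the gas phase hold for every barrier here; no lower barrier is named where the two lie within 1.0 kcal/mol; either member's barrier starts from the reactant at its lowest located minimum.

At B3LYP/def2-SVP the barrier is 33.3 kcal/mol for the methoxy member and 41.9 kcal/mol for the tert-butyl member: the methoxy member has the lower one, by 8.6 kcal/mol.

At B3LYP-D3(BJ)/def2-SVP one finds a barrier of 32.5 kcal/mol for the methoxy member and of 40.3 kcal/mol for the tert-butyl member; the methoxy member's is the lower by 7.8 kcal/mol.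

Going from B3LYP/def2-SVP to B3LYP-D3(BJ)/def2-SVP, the barrier of the methoxy member moves by -0.8 kcal/mol, that of the tert-butyl member by -1.6 kcal/mol: the gap (the tert-butyl member's barrier less the methoxy member's) goes from +8.6 kcal/mol to +7.8 kcal/mol and so moves by 0.8 kcal/mol.

Over 387 counted pairs, made of 306 reactions of this class, barriers move by 0.9 kcal/mol in the median, gaps by 0.4 kcal/mol, each taken without its sign; in eight of ten pairs the gap moves by 1.0 kcal/mol at most; of the 253 pairs whose gap is called at B3LYP/def2-SVP, the order is kept at B3LYP-D3(BJ)/def2-SVP by 236, turned round by none and too close to call for 17; the count holds this pair too.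

With a further pair of the class in view, the gap at B3LYP-D3(BJ)/def2-SVP is usually found within 1.0 kcal/mol of the gap at B3LYP/def2-SVP; a single barrier is another matter: its median move, 0.9 kcal/mol, is at least twice the gap's, 0.4 kcal/mol; none of these numbers says how accurate either level is.

For this pair the gap's move is 0.8 kcal/mol: within the 1.0 kcal/mol of eight in ten; the pair's order holds: the methoxy member has the lower barrier at B3LYP/def2-SVP and at B3LYP-D3(BJ)/def2-SVP.

How often such an estimate holds was counted on some computed cases of the class; for further cases it may hold less often.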